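`C[C:5]1=[C:7](c2cccc(C(F)(F)F)c2)[CH2:6]O[CH2:9]1>>C[c:5]1[c:7](-c2cccc(C(F)(F)F)c2)[cH:6]o[cH:9]1.[H][H]`

`C[C:5]1=[C:7](Oc2ccccc2)[CH2:6]O[CH2:9]1>>C[c:5]1[c:7](Oc2ccccc2)[cH:6]o[cH:9]1.[H][H]`

Taken from left to right as drawn, the one reaction is a loss of dihydrogen from a five-membered ring (a 1,4-elimination across the ring) and so is the other.

The 3-(trifluoromethyl)phenyl member and the phenoxy member share the same ring and the same change to it. On the left of each stands one molecule: a five-membered ring made of C5, C7, C6, C9 and one oxygen, with a methyl group on C5 and a double bond between C5 and C7. C6 and C9 are the two carbons bonded to the ring oxygen, and each is a methylene carbon on this side. On the right stand two molecules: a furan ring and dihydrogen. The new bond between hydrogens is H6-H9. The bonds gone are H6-C6 and C9-H9, and C6 and C9 each keep one hydrogen. Drawn with alternating bonds, the furan ring differs from the left-hand ring in three places: C6-C7 rises to a double bond, C5-C9 rises to a double bond, and C7-C5 drops to a single bond.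

The one changed group sits on C7 on both sides. In the 3-(trifluoromethyl)phenyl member, C7 is bonded directly to a carbon of a benzene ring, which carries a trifluoromethyl group meta to that link. In the phenoxy member, C7 is bonded to an oxygen, and that oxygen carries a phenyl ring. The group therefore stands on an atom whose ring bonds change, next to C6, which loses H6, and further off from C9, with C5 in between.

The four numbers rest on the structures optimised in the gas phase; for both members the reaction energy is taken between the separate, relaxed molecules of the two sides, right-hand side less left-hand side; the level B3LYP-D3(BJ)/def2-SVP and electronic energy are common to the four reaction energies; lower means further towards the negative; at 1.0 kcal/mol or less apart, two reaction energies are too close to call.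

For the reaction energy in the gas phase the calculation returns 14.3 kcal/mol for the 3-(trifluoromethyl)phenyl member and 15.5 kcal/mol for the phenoxy member: a difference of 1.2 kcal/mol, and the 3-(trifluoromethyl)phenyl member lies lower.

The reaction energies in a conductor-like polarizable continuum model of acetonitrile are 14.7 kcal/mol (the 3-(trifluoromethyl)phenyl member) and 15.8 kcal/mol (the phenoxy member): a difference of 1.1 kcal/mol, and the 3-(trifluoromethyl)phenyl member lies lower.

On paper, the phenoxy member's reaction forwards and the 3-(trifluoromethyl)phenyl member's backwards add up to an exchange, whose energy is the phenoxy member's reaction energy less the 3-(trifluoromethyl)phenyl member's.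

The step from the gas phase to the conductor-like model of acetonitrile changes the reaction energy of the 3-(trifluoromethyl)phenyl member by +0.4 kcal/mol and that of the phenoxy member by +0.3 kcal/mol; the difference reads +1.2 kcal/mol in the gas phase and +1.1 kcal/mol in the conductor-like model of acetonitrile and so changes by 0.1 kcal/mol.

From 178 reactions of this class 213 pairs were formed and counted: a reaction energy shifts by 1.1 kcal/mol in the median, a difference by 0.1 kcal/mol (sizes only); eight in ten differences change by 0.3 kcal/mol at most; of 88 pairs with a lower member in the gas phase, that member is still the lower in the conductor-like model of acetonitrile in 82, the other one in none, and the call is too close in 6; this pair is part of that count.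

On a further pair from this class, take the difference in the conductor-like model of acetonitrile to be its value in the gas phase: within 0.3 kcal/mol of that value eight times out of ten; in 82 of the 88 ranked pairs the lower member stays the same; the 0.1 kcal/mol of a difference compares with 1.1 kcal/mol for a reaction energy on its own: at least double; what is measured is the change of medium, not the error of the continuum model.

This pair's own difference changes by 0.1 kcal/mol between the two settings, within the rule's 0.3 kcal/mol; and the 3-(trifluoromethyl)phenyl member keeps the lower reaction energy from the gas phase to the conductor-like model of acetonitrile.

How often such an estimate holds was counted on some computed cases of the class; for further cases it may hold less often.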